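Take this step and ask which bonds have to be made and broken: `C[C:7]1=[C:1](c2ccccn2)[C@H:3]2CC[C@@H:9]1[C:5]2=[O:6]>>C[C:7]1=[CH:9]CC[CH:3]=[C:1]1c1ccccn1.[C-:5]#[O+:6]`. What do you see going? Two bonds break, C3-C5 and C9-C5, and the drawing shows no new bond between separate atoms. Now look at what C5 holds together in the reactant. It is the carbonyl carbon that bridges C3 and C9, and C5 leaves with O6 as carbon monoxide. What stays behind? You are left with a six-membered ring of C1, C3, C9, C7 and the two methylene carbons, with the pyridyl group on C1 and the methyl group on C7. In that ring C3-C1 rises to a double bond, C7-C9 rises to a double bond, and C1-C7 drops to a single bond, while in the departing carbon monoxide C5-O6 rises to a triple bond.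

The step drawn here, read from left to right, is a cheletropic loss of carbon monoxide from a cyclic ketone to a diene.

The saddle point and the minima on both sides were optimised at B3LYP-D3(BJ)/def2-SVP, and every other level you meet here is a single point on those geometries. You have three questions to keep in mind. How high is the barrier at the geometry's own level? What do the other two levels give? And how far does each of them lie from the first number?

Unless something else is named, an energy here is an electronic energy at B3LYP-D3(BJ)/def2-SVP in the gas phase and a barrier is counted from the reactant at its lowest located minimum.

Start at home: the carbonyl bridge has to cross a barrier of 37.7 kcal/mol above the reactant at its lowest located minimum, in electronic energy at B3LYP-D3(BJ)/def2-SVP in the gas phase. Next, take the single point with another basis set, where the same saddle point carries a barrier of 36.0 kcal/mol above the reactant at its lowest located minimum, in electronic energy at B3LYP-D3(BJ)/6-31G(d)//B3LYP-D3(BJ)/def2-SVP in the gas phase. Then take the single point with another functional and another basis set, where the loss of carbon monoxide faces a barrier of 41.9 kcal/mol above the reactant at its lowest located minimum, in electronic energy at ωB97X-D/def2-TZVP//B3LYP-D3(BJ)/def2-SVP in the gas phase.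

What about the two ends of the step? The calculation finds a reaction energy of 15.1 kcal/mol between the separate, relaxed molecules of the two sides, in electronic energy at B3LYP-D3(BJ)/def2-SVP in the gas phase. With the second basis set there is a reaction energy of 14.8 kcal/mol between the separate, relaxed molecules of the two sides, in electronic energy at B3LYP-D3(BJ)/6-31G(d)//B3LYP-D3(BJ)/def2-SVP in the gas phase. The remaining single point carries a reaction energy of 12.9 kcal/mol between the separate, relaxed molecules of the two sides, in electronic energy at ωB97X-D/def2-TZVP//B3LYP-D3(BJ)/def2-SVP in the gas phase.

Back to the saddle point, and to your third question: how far does each single point lie from the geometry's own level? Going from B3LYP-D3(BJ)/def2-SVP to B3LYP-D3(BJ)/6-31G(d)//B3LYP-D3(BJ)/def2-SVP, in electronic energy in the gas phase, lowers the barrier, counted from the reactant at its lowest located minimum, by 1.7 kcal/mol. As for the remaining level, going from B3LYP-D3(BJ)/def2-SVP to ωB97X-D/def2-TZVP//B3LYP-D3(BJ)/def2-SVP, in electronic energy in the gas phase, raises the barrier, counted from the reactant at its lowest located minimum, by 4.2 kcal/mol.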